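`[CH:9]#[N+:8][S-:1].N#CC/[N:6]=[CH:2]/c1ccccc1`

Two bonds have to be made, C9-C2 and S1-N6, and the step as drawn is `[CH:9]#[N+:8][S-:1].N#CC/[N:6]=[CH:2]/c1ccccc1>>N#CC[N:6]1[S:1][N:8]=[CH:9][C@@H:2]1c1ccccc1`. On the left, C9 is the terminal carbon of `[CH:9]#[N+:8][S-:1]`: it carries one hydrogen and a triple bond to N8, which bears the formal positive charge, and N8 holds S1, which bears the formal negative charge. In `N#CC/[N:6]=[CH:2]/c1ccccc1`, C2 carries the phenyl ring and one hydrogen and is doubly bonded to N6, and N6 carries a methylene with the cyano group on it. Each new bond takes one atom from each partner: C9 and S1 from one, C2 and N6 from the other. No bond is drawn as breaking. C2-N6 drops to a single bond. C9-N8 is drawn triple on the left and double on the right. The product, `N#CC[N:6]1[S:1][N:8]=[CH:9][C@@H:2]1c1ccccc1`, holds a five-membered ring. In that ring S1 stands between N6 and N8, the phenyl ring stays on C2, and the methylene with its cyano group stays on N6.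

As drawn, from left to right, this step is a 1,3-dipolar cycloaddition of a nitrile sulfide to an imine. This way round is computed here as a rival to the other one; whether partners of these two kinds take it in an experiment is not said here.

The tidy ring is only a drawing, and a sceptic wants distances and heights for it. The terms of the account come next. Energies are given in electronic energy at B3LYP-D3(BJ)/def2-SVP in the gas phase, unless something else is named, and a barrier is counted from the complex of the two partners. The bond orders are of Wiberg's kind, in the IAO basis.

Take C9 and C2, then S1 and N6: how far apart are they near the start of the stretch in which the bonds change? 4% into the stretch of the path in which the bonds change, the electronic energy at B3LYP-D3(BJ)/def2-SVP in the gas phase stands at 7.3 kcal/mol above the complex of the two partners; C9-C2 is 2.58 Å long (bond order 0.06), S1-N6 is 2.81 Å long (0.06).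

Where does the transition state lie? The transition state comes at 42% of the stretch of the path in which the bonds change. How high does that saddle point stand? The calculation finds a barrier in electronic energy above the complex of the two partners at B3LYP-D3(BJ)/def2-SVP in the gas phase that comes to 16.7 kcal/mol. Beside it stands a barrier in electronic energy above the complex of the two partners at ωB97M-V/def2-TZVP//B3LYP-D3(BJ)/def2-SVP in the gas phase that comes to 19.6 kcal/mol.

How much of the change in C9-C2 and S1-N6 does that structure have to show? The two forming bonds have made 38% of their change in bond order at the transition state, on average: by that measure (under 40% early, over 60% late) it is early; where it lies on the way, in per cent of the stretch, is another measure. The path runs in one stage.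

Past the saddle point, how long are C9-C2 and S1-N6, and what bond order does each have? 51% into the stretch of the path in which the bonds change, the electronic energy at B3LYP-D3(BJ)/def2-SVP in the gas phase stands at 15.0 kcal/mol above the complex of the two partners; C9-C2 is 1.91 Å long (bond order 0.57), S1-N6 is 2.47 Å long (0.43). The point at 51% of that stretch is not the path's end: its energy stands 32.3 kcal/mol above the minimum at the product end of the path. The step comes with a reaction energy in electronic energy between the minima at the two ends of the path at B3LYP-D3(BJ)/def2-SVP in the gas phase that comes to -17.3 kcal/mol. On the same geometries the more reliable ωB97M-V/def2-TZVP gives this step a reaction energy of -27.9 kcal/mol.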